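I start with what is drawn. The methyl member is `C[C:6]([C@@H]1O[CH2:9]1)=[O:1]`, the amino member is `N[C:6]([C@@H]1O[CH2:9]1)=[O:1]`. Both carry a carbonyl group on an epoxide ring. O1 is the carbonyl oxygen, C6 the carbonyl carbon, C9 the ring methylene carbon, H9 one of its hydrogens. O1-H9 forms. C9-H9 breaks. The reacting atoms close a ring of five at the transition state. In the drawn product C6 bears a formal negative charge and the ring oxygen a formal positive one.

What is changed? Only the group on C6. C6 itself keeps its atoms, but it sits next to O1, which takes up H9.

From the structures one would expect the amino group to do badly. The forecaster reasoned that the nitrogen lone pair stabilizes the reactant carbonyl and that this help would be thrown away once O1 becomes a hydroxyl oxygen. It reasoned that the same lone pair would then repel the negative charge building on C6. The forecaster thought the methyl group nearly innocent on both counts.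

Now I need energies: the level is ωB97M-V/def2-TZVP//B3LYP-D3(BJ)/def2-SVP in the gas phase and the energies are given in electronic energy, unless something else is named; a barrier is counted from the minimum at the reactant end of the path. At this level the barrier of the amino member lies 4.4 kcal/mol above that of the methyl member. On which member sits where: the forecast that the methyl member would have the lower barrier holds: the barrier for the methyl member, 105.7 kcal/mol, is lower than that for the amino member, 110.1 kcal/mol. On the size of the gap: the forecast of 5.0 kcal/mol for the gap by which the methyl member would lie below the other came out 0.6 kcal/mol too large, which counts as a hit.

Next I look at each transition state. A word on the measures: the charges are IAO charges and the bond orders are of Wiberg's kind, in the IAO basis, at B3LYP-D3(BJ)/def2-SVP. I take the two bonds to H9 in the methyl member, where the calculation finds that at the transition state of the methyl member, C9-H9 and O1-H9 are about equally far along. For the other one, C9-H9 and O1-H9 are about equally far along at the transition state of the amino member. At this level the transition state is central in both members, and the two members are about the same in the mean share of their change in bond order that the two forming and breaking bonds have made, the charge on O1 and the synchronicity, all at the transition state.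

What differs, then? I go to C9, the carbon that gives up H9. The calculation finds that the charge on C9 at the transition state of the amino member, -0.27 e, is more negative than that at the transition state of the methyl member, -0.17 e. I also check where the step ends, and at this level the reaction energy in electronic energy between the minima at the two ends of the path at ωB97M-V/def2-TZVP//B3LYP-D3(BJ)/def2-SVP in the gas phase for the amino member, 79.7 kcal/mol, is higher than that for the methyl member, 74.3 kcal/mol.

What comes with the lower barrier in this pair?

In this pair the lower barrier at ωB97M-V/def2-TZVP goes with the more positive charge on C9 at the transition state.

In this pair the lower barrier goes with the lower reaction energy between the minima at the two ends of the path.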